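In `C[N-:7][N+:3]#[C:6]C(F)(F)F` a trifluoromethyl group sits on C6 and a methyl group on N7, and the chain runs C6, N3, N7, with a formal positive charge on N3 and a formal negative charge on N7. In the alkene `CS(=O)(=O)[C:8](C)=[CH2:5]` the two ends of the double bond differ: C8 bears a methyl group and a methylsulfonyl group, while C5 is a methylene end. C6 and N7 are the two ends of the chain that can bond to the alkene, and C5 and C8 are the two carbons that can take them, so two pairings exist.

One pairing forms C6-C5 and N7-C8, as drawn in `C[N-:7][N+:3]#[C:6]C(F)(F)F.CS(=O)(=O)[C:8](C)=[CH2:5]>>CS(=O)(=O)[C@@:8]1(C)[N:7](C)[N:3]=[C:6](C(F)(F)F)[CH2:5]1`. This is the substituted carbon at nitrogen path, and it leads to `C[N:7]1[N:3]=[C:6](C(F)(F)F)[CH2:5][C@@:8]1(C)S(C)(=O)=O`. The other forms C6-C8 and N7-C5, as drawn in `C[N-:7][N+:3]#[C:6]C(F)(F)F.CS(=O)(=O)[C:8](C)=[CH2:5]>>CS(=O)(=O)[C@@:8]1(C)[C:6](C(F)(F)F)=[N:3][N:7](C)[CH2:5]1`. This is the substituted carbon at carbon path, and it leads to `C[N:7]1[CH2:5][C@@:8](C)(S(C)(=O)=O)[C:6](C(F)(F)F)=[N:3]1`. In each case one new carbon-carbon bond and one new carbon-nitrogen bond arise, and a ring of five atoms closes. The pairing settles what stands next to what in that ring. In the one product, C8 with its two groups is bonded to N7, and C5 lies between C8 and C6. In the other, C8 is bonded to C6, the carbon with the trifluoromethyl group, and C5 lies between C8 and N7. In both, C5-C8 drops to a single bond, and C6-N3, drawn triple in the starting molecule, is drawn double in the ring.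

How far have the new bonds come at each transition state? Do the two new bonds of a path keep pace with each other? How high does each transition state stand, and which path has the smaller barrier?

By bond order is meant the Wiberg bond order in the IAO basis, by charge the IAO charge, at B3LYP-D3(BJ)/def2-SVP. At each saddle point the reacting atoms form a ring of five atoms, and the transition state is early in both paths. For C6-C5 and N7-C8, the two forming bonds have made 20% of their change in bond order on average at the transition state of the substituted carbon at nitrogen path. For C6-C8 and N7-C5, the two forming bonds have made 26% of their change in bond order on average at the transition state of the substituted carbon at carbon path. Within that pair, at the transition state of the substituted carbon at carbon path, N7-C5 and C6-C8 are about equally far along.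

The heights of the two saddle points come next. Barriers are counted from the separated molecules; unless something else is named they are given in electronic energy, in the gas phase, at ωB97M-V/def2-TZVP//B3LYP-D3(BJ)/def2-SVP. For the two transition states, from the substituted carbon at nitrogen path to the substituted carbon at carbon path the barrier in electronic energy above the separated molecules at ωB97M-V/def2-TZVP//B3LYP-D3(BJ)/def2-SVP in the gas phase goes up by 2.3 kcal/mol, from 0.4 kcal/mol to 2.7 kcal/mol. In the calculation, the substituted carbon at nitrogen path is favoured over the substituted carbon at carbon path, of the paths computed.

What separates the two transition states? In the balance between the two forming bonds, the synchronicity at the transition state of the substituted carbon at carbon path, 0.95, is larger than that at the transition state of the substituted carbon at nitrogen path, 0.74. At the two ends of the chain, the two paths are about the same in the charge on C6 and the charge on N7, all at the transition state.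

The two ring products can also be set side by side: the reaction energy in electronic energy between the separate, relaxed molecules of the two sides at ωB97M-V/def2-TZVP//B3LYP-D3(BJ)/def2-SVP in the gas phase on the substituted carbon at nitrogen path, -75.6 kcal/mol, is lower than that on the substituted carbon at carbon path, -70.3 kcal/mol. One further comparison of the transition states remains: the barrier in electronic energy above the separated molecules at B3LYP-D3(BJ)/def2-SVP in the gas phase on the substituted carbon at carbon path, -4.4 kcal/mol, is higher than that on the substituted carbon at nitrogen path, -7.2 kcal/mol.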